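`c1cc[c:4]([N:2]2[C@@H:1]([CH2:6][N:8]([CH2:7][CH2:3]2)S(c2ccc(-c3[nH]c4c(n3)[nH]c(=O)n(c4=O)CCC)cc2)(=O)=O)[CH3:5])[cH:9]c1`

The same drawing serves for both ends of this step, and the ring of C1, N2, C3, C7, N8 and C6 keeps its methyl group on C1, its phenyl group on N2 and its sulfonyl group on N8 throughout.

`c1cc[c:4]([N:2]2[C@@H:1]([CH2:6][N:8]([CH2:7][CH2:3]2)S(c2ccc(-c3[nH]c4c(n3)[nH]c(=O)n(c4=O)CCC)cc2)(=O)=O)[CH3:5])[cH:9]c1`

No bond forms or breaks: this is a piperazine ring passing out of its chair. The moving part is the ring itself, read around as C7-C3-N2-C1-C6-N8, with N8 bonded back to C7. Energies and coordinates are those of a neural network potential, OrbMol v2. The phenylene linker beyond the sulfonyl group and the fused bicyclic system with its propyl chain lie away from the moving atoms. The chair is the one in which C5 on C1 is axial. Whether this chair is the lower of the two was not computed. A chair stands at the start and a boat-like form at the end.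

Given only the drawing and the motion, the forecaster judged the starting chair a fairly comfortable one. The aryl group on N2 was taken to lie near the plane of that nitrogen, where an equatorial methyl group would have run into the hydrogen on C9, while the axial C5 escaped this at the price of a mild gauche penalty against the axial hydrogen on C3. Leaving the chair was pictured as a passage through a half-chair-like region with several ring torsions approaching eclipsing, and the bonds C1-C6 and C3-C7 were thought to carry most of that cost. Torsions about carbon-nitrogen bonds seemed cheaper, and with N2 flattened by the aryl ring and N8 by the sulfonyl group, the forecaster reckoned on a softer ring and a barrier somewhat below that of a plain carbocycle. The methyl group was allowed some extra eclipsing at the crest, while the remote bicyclic system and the phenylene linker were set aside as spectators, apart from small sulfonyl rotations. The twist-boat end was thought to keep most of the usual strain, eased by the flattened nitrogens and by the relief of the axial methyl group's contacts. In that form C5 was pictured in a pseudo-equatorial-like place, free of any severe clash with the aryl group.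

Energies are gas-phase electronic energy, measured from the starting minimum, save where noted. The calculation returns a climb of 8.2 kcal/mol in electronic energy to the saddle point, alongside 8.2 kcal/mol as the free energy of activation at 298 K (Grimme's treatment of low modes). The path was traced from one starting conformer. Along the path, the geometry at the two ring nitrogens can be followed directly. The sum of the three bond angles at N8 moves from about 360° through 355° at the saddle to about 350°, and the tilt about N2-C4, counted from flat, measures about 5° at the transition state. The potential was fitted to ωB97M-V/def2-TZVPD. Counted from the start, the final form is 1.4 kcal/mol higher in electronic energy, and in free energy at 298 K the end lies at 1.2 kcal/mol against the start. The calculation leaves 6.8 kcal/mol in electronic energy for the reverse step. The forecast can now be set beside these figures. The guess for the barrier in electronic energy, 9.5 kcal/mol, was 1.3 kcal/mol too high. The guess for end minus start in electronic energy, 5.0 kcal/mol, turned out 3.6 kcal/mol too high. The step stops before the other chair, which was not computed.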